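`COC(OC)[C:8](=[C:1]=[O:5])[C:10](C)=[O:9].CO[C:7]#[CH:4]`

The question is what changes in the ring-forming step when the dimethoxymethyl group on C8 of `COC(OC)[C:8](=[C:1]=[O:5])[C:10](C)=[O:9]` is replaced by a 3-pyridyl group, with `[CH:4]#[C:7]OC` as the partner in both cases.

As drawn, C8 is bonded to C1, which carries O5, and to C10, which carries O9 and a methyl group. In the partner, C7 carries the methoxy group and C4 carries a hydrogen. The reactions are `COC(OC)[C:8](=[C:1]=[O:5])[C:10](C)=[O:9].CO[C:7]#[CH:4]>>COC(OC)[c:8]1[c:1](=[O:5])[c:7](OC)[cH:4][o:9][c:10]1C` for the dimethoxymethyl member and `C[C:10](=[O:9])[C:8](c1cccnc1)=[C:1]=[O:5].CO[C:7]#[CH:4]>>CO[c:7]1[c:1](=[O:5])[c:8](-c2cccnc2)[c:10](C)[o:9][cH:4]1` for the 3-pyridyl member. C1-C7 and O9-C4 are the two new bonds, so the chain of C1, C8, C10 and O9 closes a ring with C7 and C4. The ring of the drawn product has six atoms. The varied group sits on C8, which forms neither new bond but stands next to C1, an atom that does. The dimethoxymethyl group is attached through a saturated carbon bearing two oxygens, and the 3-pyridyl group through a ring carbon.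

The forecaster reasoned that the 3-pyridyl ring would stay conjugated with the chain and would pull density out of it. That pull should make C1 a better electrophile toward the partner. The dimethoxymethyl group was expected to withdraw only through its single bonds, and that effect should be weaker. The forecaster thought that the tetrahedral acetal carbon would stand in the way of the incoming partner more than the flat ring would. It concluded that the conjugation would dominate and that the 3-pyridyl member should have the lower barrier, and it guessed a figure for the gap.

The level is ωB97M-V/def2-TZVP//B3LYP-D3(BJ)/def2-SVP in the gas phase and the energies are given in electronic energy, unless something else is named; a barrier is counted from the separated molecules. The blind forecast that the 3-pyridyl member would have the lower barrier holds: the barrier in electronic energy above the separated molecules at ωB97M-V/def2-TZVP//B3LYP-D3(BJ)/def2-SVP in the gas phase for the dimethoxymethyl member, 27.2 kcal/mol, is higher than that for the 3-pyridyl member, 25.5 kcal/mol. The barrier in electronic energy above the separated molecules at ωB97M-V/def2-TZVP//B3LYP-D3(BJ)/def2-SVP in the gas phase of the dimethoxymethyl member lies 1.7 kcal/mol above that of the 3-pyridyl member. On the size of that gap, the blind forecast of 1.5 kcal/mol for the gap by which the 3-pyridyl member would lie below the other, both barriers taken in electronic energy above the separated molecules at ωB97M-V/def2-TZVP//B3LYP-D3(BJ)/def2-SVP in the gas phase, came out 0.2 kcal/mol too small, which counts as a hit.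

By bond order is meant the Wiberg bond order in the IAO basis, at B3LYP-D3(BJ)/def2-SVP. Now the transition states, taken bond by bond: C1-C7 stands beside the varied group, and O9-C4 closes at the other end of the chain. The two members are about the same in the mean share of their change in bond order that the two forming bonds have made, the share of its change in bond order that O9-C4 has made and the share of its change in bond order that C1-C7 has made, all at the transition state. As for the position on the path, the transition state is early in both members. Within the 3-pyridyl member, C1-C7 is further along than O9-C4 at the transition state of the 3-pyridyl member. On how evenly the two forming bonds change, the synchronicity at the transition state of the dimethoxymethyl member, 0.81, is larger than that at the transition state of the 3-pyridyl member, 0.70. For the end of the step, the reaction energy in electronic energy between the separate, relaxed molecules of the two sides at ωB97M-V/def2-TZVP//B3LYP-D3(BJ)/def2-SVP in the gas phase for the dimethoxymethyl member, -60.6 kcal/mol, is higher than that for the 3-pyridyl member, -62.6 kcal/mol. One comparison remains: the barrier in electronic energy above the separated molecules at B3LYP-D3(BJ)/def2-SVP in the gas phase for the 3-pyridyl member, 19.1 kcal/mol, and that for the dimethoxymethyl member, 19.9 kcal/mol, are about the same.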